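How close can someone come to this transition state from the drawn structures alone?

Let us begin with what the forecaster could see and what it could not. It had the structures, the bonds that change, the level and the medium, and it had no number of the calculation. Here is the reaction it looked at: `CC(=O)[C:9]1=[C:7](Cl)[C:6](=[O:4])[C:10](=[O:3])[O:8]1>>CC(=O)[C:9]([C:7](Cl)=[C:6]=[O:4])=[O:8].[C-:10]#[O+:3]`. As drawn, from left to right, this step is a loss of carbon monoxide from a furan-2,3-dione to an alpha-oxoketene.

Read the drawn reactant with me. The five-membered ring runs O8, C9, C7, C6, C10. C10 carries O3, C6 carries O4, C7 carries the chlorine and C9 carries the acetyl group. Two bonds break, O8-C10 and C10-C6, and C10 leaves with O3 as carbon monoxide. In the same step O8-C9 rises to a double bond, C6-C7 rises to a double bond, C10-O3 rises to a triple bond and C7-C9 drops to a single bond. That leaves C6 and O4 as the ketene end of the product, attached to C7.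

So how would the two breaking bonds share the work? The forecaster reasoned that they should lengthen out of step. The forecaster reasoned that C10-C6 should be the weaker bond because it links two electron-poor centres. It argued that the developing ketene conjugation would aid that cleavage. The forecaster thought O8-C10 should resist stretching because lone-pair donation from O8 would give it partial double-bond character. It expected C10-C6 to be well extended at the transition state and O8-C10 to be only modestly stretched. The forecaster concluded that the transition state would be central. The forecaster judged the step symmetry-allowed and entropically favoured, and it reasoned toward a barrier from there.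

Now to the calculation. The path passes a saddle point with a single imaginary frequency of 230i cm-1. Take the bond between the two carbonyl carbons. The path begins at a C10-C6 distance of 1.56 Å at the reactant end of the path and arrives at a C10-C6 distance of 2.07 Å at the transition state. The forecast of 2.10 Å for C10-C6 is 0.03 Å longer than the calculated value and counts as a hit.

On to the bond from the ring oxygen. Here the path begins at an O8-C10 distance of 1.39 Å at the reactant end of the path and arrives at an O8-C10 distance of 2.13 Å at the transition state. The forecast of 1.70 Å for O8-C10 is 0.43 Å shorter than the calculated value.

Lengths alone leave the shape of the saddle point open, so we need a second measure. By bond order is meant the Wiberg bond order in the IAO basis, by charge the IAO charge, at B3LYP-D3(BJ)/def2-SVP. The optimised structure has a bond order of 0.21 for O8-C10 at the transition state and a bond order of 0.36 for C10-C6. The remaining ring bonds show a bond order of 1.62 for O8-C9, a bond order of 1.40 for C6-C7 and a bond order of 1.19 for C7-C9. O8-C10 stands at 80% of its change in bond order, and C10-C6 stands at 59% of its change in bond order. The two breaking bonds have made 69% of their change in bond order on average. The blind forecast that the transition state would be central does not hold: the transition state is late.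

As for the sequence, along the path O8-C10 changes before C10-C6, and the path has a single stage. Across the saddle point, O8-C10 makes up 34% of the stretching of the two breaking bonds in the imaginary mode, and C10-C6 makes up 66% of the stretching of the two breaking bonds in the imaginary mode.

Last comes the energy. What follows is free energy (low modes after Grimme, 1 M) at ωB97M-V/def2-TZVP on geometries from B3LYP-D3(BJ)/def2-SVP in the gas phase wherever nothing else is named, with each barrier counted from the minimum at the reactant end of the path. Over the whole step the calculation gives a 9.4 kcal/mol reaction energy in free energy (low modes after Grimme, 1 M) between the minima at the two ends of the path at ωB97M-V/def2-TZVP//B3LYP-D3(BJ)/def2-SVP in the gas phase. For the climb itself, the barrier in free energy (low modes after Grimme, 1 M) above the minimum at the reactant end of the path in the gas phase, always with the saddle point and the minima on both sides as optimised at B3LYP-D3(BJ)/def2-SVP, comes to 27.6 kcal/mol at B3LYP-D3(BJ)/def2-SVP, 26.9 kcal/mol at B3LYP-D3(BJ)/6-31G(d), 27.0 kcal/mol at M06-2X/6-311+G(d,p), 27.4 kcal/mol at ωB97X-D/6-311+G(d,p) and 26.5 kcal/mol at ωB97M-V/def2-TZVP. The blind forecast of 31.0 kcal/mol for the barrier in free energy (low modes after Grimme, 1 M) above the minimum at the reactant end of the path at ωB97M-V/def2-TZVP//B3LYP-D3(BJ)/def2-SVP in the gas phase lies 4.5 kcal/mol over the calculated value.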